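The forecaster could see two drawings and a list of bonds, and no number of any kind. The starting material is `O=[CH:4][NH:6]O[CH:3]=[O:5]`, a short chain in which N6 carries a formyl carbon, C4, on one side and an oxygen on the other. That oxygen leads on to a second formyl group, carbon C3 with its carbonyl oxygen O5. The product is `O=[CH:4][O:5][CH:3]1O[NH:6]1`. Reading one drawing against the other, N6-C3 forms and closes a ring of three atoms made of C3, the chain oxygen and N6. N6-C4 breaks, and the formyl group that is set free is picked up by O5 as C4-O5 forms. C3-O5, drawn double at the start, drops to a single bond. The four reacting atoms N6, C4, O5 and C3 make up the ring of the transition state. Energies, distances at the saddle point and its place on the way were all hidden from the forecaster.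

From the structures the forecaster reasoned that N6-C4 is an amide bond with some double-bond character, whose stabilisation would have to be given up. It reasoned that the three-membered ring would be expensive to build and that C3 would exchange a comfortable ester carbonyl for a saturated ring carbon between two heteroatoms. The forecaster thought that the nitrogen would have to leave one carbon while reaching for another as the formyl group pivots across, and it expected poor overlap from such a motion. The forecaster held that nothing else in the molecule would help to pay for this. It therefore expected a costly climb. It also reasoned that the cost should lie in making the small ring and giving up the amide, so the transition state should look like the product. On the same grounds the forecaster expected N6-C3 to be a partly made single bond at the saddle point. It expected N6-C4 to be clearly stretched beyond its amide length.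

Now to what the calculation gives, geometry to begin with. It finds N6-C4 measuring 1.37 Å at the reactant end of the path, the amide bond still intact. At the saddle point it shows N6-C3 at 1.45 Å and C4-O5 at 1.89 Å and N6-C4 at 1.77 Å at the transition state. For the two new bonds once they are made, it gives N6-C3 measuring 1.42 Å at the product end of the path and C4-O5 measuring 1.37 Å.

How far has each bond come at that point? A word on the measure: the bond orders are of Wiberg's kind, in the IAO basis and the charges are IAO charges, at B3LYP-D3(BJ)/def2-SVP. The calculation finds that N6-C3 has made 86% of its change in bond order at the transition state, and that N6-C4 has made 55% of its change in bond order. For the transfer of the formyl group to oxygen, C4-O5 has made 38% of its change in bond order. By the calculation's count, on average the three forming and breaking bonds stand at 60% of their change in bond order. As for the course of events, the path runs in one stage, and along the path N6-C3 changes before N6-C4. The motion across the top is a separate question. The calculation finds a single imaginary frequency of 408i cm-1, and of the stretching of the three forming and breaking bonds in the imaginary mode, N6-C3 makes up 2%. The formyl hand-over carries this mode: of the stretching of the three forming and breaking bonds in the imaginary mode, C4-O5 makes up 54%, and of the stretching of the three forming and breaking bonds in the imaginary mode, N6-C4 makes up 44%.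

Then the energies, for which one convention applies throughout: barriers are counted from the minimum at the reactant end of the path; unless something else is named they are given in electronic energy, in the gas phase, at ωB97M-V/def2-TZVP//B3LYP-D3(BJ)/def2-SVP. For the climb the calculation gives a barrier of 62.1 kcal/mol in electronic energy above the minimum at the reactant end of the path at ωB97M-V/def2-TZVP//B3LYP-D3(BJ)/def2-SVP in the gas phase. For the step as a whole it gives a reaction energy of 24.1 kcal/mol in electronic energy between the minima at the two ends of the path at ωB97M-V/def2-TZVP//B3LYP-D3(BJ)/def2-SVP in the gas phase.

That leaves the four guesses, taken one at a time. On the height of the climb, the blind forecast of 52.0 kcal/mol for the barrier in electronic energy above the minimum at the reactant end of the path at ωB97M-V/def2-TZVP//B3LYP-D3(BJ)/def2-SVP in the gas phase came out 10.1 kcal/mol too low. On the ring-closing distance, the blind forecast of 1.85 Å for N6-C3 at the transition state came out 0.40 Å too long. On the amide bond that is given up, the forecast of 1.95 Å for N6-C4 came out 0.18 Å too long. On where the saddle point stands between the two ends, the blind forecast that the transition state would be late does not hold: this is a central transition state.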